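`CO[Si](OC)(OC)[C:8](/[CH:5]=[CH:6]\[CH:1]=[CH2:7])=[O:3]`

A trimethoxysilyl group sits directly on the carbonyl carbon C8 in the reaction `CO[Si](OC)(OC)[C:8](/[CH:5]=[CH:6]\[CH:1]=[CH2:7])=[O:3]>>CO[Si](OC)(OC)[C:8]1=[CH:5][CH:6]=[CH:1][CH2:7][O:3]1`. The step drawn here, read from left to right, is a 6 pi electrocyclic ring closure. Silicon carries three methoxy groups and stays bonded to C8 on both sides of the arrow. In the reactant, C8 bears that silicon, the carbonyl oxygen O3 and the alkene carbon C5. From C5 the chain runs on through C6 and C1 to C7, a methylene end, with one hydrogen each on C5, C6 and C1 and two hydrogens on C7. Three double bonds, C8-O3, C6-C5 and C7-C1, alternate with two single bonds, C5-C8 and C1-C6, along this chain of six atoms. The double bond between C5 and C6 is drawn cis: C8 and C1 stand on the same side of it. One end of the chain is O3, which carries no further group; the other is C7, which carries nothing beyond its two hydrogens. These two end atoms are joined in the step: C7-O3 forms and closes the ring. C1-C6 and C5-C8 each rise to a double bond. C7-C1, C6-C5 and C8-O3 each drop to a single bond. The bonds to silicon and to hydrogen stay as drawn, and the methoxy groups take no part in the bond changes. The product `CO[Si](OC)(OC)[C:8]1=[CH:5][CH:6]=[CH:1][CH2:7][O:3]1` holds a new six-membered ring of five carbons and one oxygen, in which O3 now bears both C8 and C7, and the silicon group remains on C8 as the one substituent of the ring. The geometries come from B3LYP-D3(BJ)/def2-SVP; the barriers, electronic energies in the gas phase, count from the reactant at its lowest located minimum. +1.0 kcal/mol: by so much this step's barrier moves from B3LYP-D3(BJ)/def2-SVP, 15.7 kcal/mol, to ωB97M-V/def2-TZVP, 16.7 kcal/mol. Of its class 171 steps are computed alike: for them that move has a median of +1.8 kcal/mol, and eight of ten lie between +1.0 kcal/mol and +3.1 kcal/mol: this step lies at the lower edge of that span. In eight of ten or more of these steps the class's median, added to the barrier at B3LYP-D3(BJ)/def2-SVP, gave the barrier at ωB97M-V/def2-TZVP to within 1.3 kcal/mol: on a next step of the class computed alike allow for that much. On this step itself 15.7 kcal/mol with the median added gives 17.5 kcal/mol, 0.8 kcal/mol from the 16.7 kcal/mol at ωB97M-V/def2-TZVP: within that allowance; with nothing added the two barriers lie 1.0 kcal/mol apart; this step is one of the 171 steps counted.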